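`C/[CH:2]=[N+:4](/C)[O-:8].CO[C:9](C)=[CH2:1]>>CO[C@@:9]1(C)[C@H:2](C)[N:4](C)[O:8][CH2:1]1`

`C/[CH:2]=[N+:4](/C)[O-:8].C[C:9](C(F)(F)F)=[CH2:1]>>C[C@H:2]1[N:4](C)[O:8][CH2:1][C@:9]1(C)C(F)(F)F`

The two reactions drawn here belong to one class: read from left to right, each is a 1,3-dipolar cycloaddition of a nitrone to an alkene.

The single change between the two structures is the group on C9 of the alkene: a methoxy group in the methoxy member, a trifluoromethyl group in the trifluoromethyl member. The dipole is identical in both members. It is a nitrone built on the chain C2, N4, O8, with a methyl group on C2, a methyl group on N4, a formal positive charge on N4 and a formal negative charge on O8; C2-N4 is drawn as a double bond. In the alkene partner, C1 is a methylene end, and C9 bears a methyl group beside the varied group. Two bonds form in each member, C2-C9 and O8-C1. C2-N4 drops to a single bond, and C9-C1 drops to a single bond. C9 is one of the atoms that gains a bond, so the varied group sits directly on a reacting atom. Each product is a saturated five-membered ring of C1, O8, N4, C2 and C9, in which O8 is bonded to N4 and the formal charges are gone. C9 of the ring is a quaternary carbon carrying the methyl group and the varied group, and the products are drawn with defined stereocentres at C2 and C9.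

The barriers are given in electronic energy, in the gas phase; either member's barrier starts from the separated molecules; two barriers that lie 1.0 kcal/mol or less apart count as too close to call; the geometries come from B3LYP-D3(BJ)/def2-SVP for both levels. At B3LYP-D3(BJ)/def2-SVP the barrier is 19.4 kcal/mol for the methoxy member and 9.1 kcal/mol for the trifluoromethyl member; the trifluoromethyl member's is the lower by 10.3 kcal/mol. At B3LYP-D3(BJ)/def2-TZVP one finds a barrier of 25.8 kcal/mol for the methoxy member and of 16.5 kcal/mol for the trifluoromethyl member; between the two lies a gap of 9.3 kcal/mol, the trifluoromethyl member being the lower. Set against B3LYP-D3(BJ)/def2-SVP, B3LYP-D3(BJ)/def2-TZVP moves the methoxy member's barrier by +6.4 kcal/mol and the trifluoromethyl member's by +7.4 kcal/mol: the gap (the trifluoromethyl member's barrier less the methoxy member's) goes from -10.3 kcal/mol to -9.3 kcal/mol and so moves by 1.0 kcal/mol. Across 348 counted pairs of 443 reactions in this class, a gap moves by 0.5 kcal/mol in the median where a barrier moves by 5.6 kcal/mol (sizes alone), and by 1.0 kcal/mol or less in eight pairs of ten; 252 of the pairs have a gap that is called at B3LYP-D3(BJ)/def2-SVP: at B3LYP-D3(BJ)/def2-TZVP the order is kept in 223 of these, turned round in 2 and too close to call in 27; the class's count takes in this pair too. For a further pair of this class, take the gap at B3LYP-D3(BJ)/def2-SVP as the estimate of the gap at B3LYP-D3(BJ)/def2-TZVP, usually to within 1.0 kcal/mol; against a gap's 0.5 kcal/mol, a barrier's own median move is 5.6 kcal/mol: twice as much or more; the 1.0 kcal/mol comes from the spread of the gaps' moves and says nothing of the error of either level. This pair's gap moves by 1.0 kcal/mol, within the allowance of 1.0 kcal/mol; and the order stands: the lower barrier is the trifluoromethyl member's at B3LYP-D3(BJ)/def2-SVP and at B3LYP-D3(BJ)/def2-TZVP.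

How often such an estimate holds was counted on some computed cases of the class; for further cases it may hold less often.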